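Start with what is drawn. The reactant `[NH2:3][c:6]1c[nH]c[n:9]1` is a five-membered ring with two nitrogens, and an amino group hangs on the ring carbon C6. That amino nitrogen is N3, and one of its hydrogens is H3. The ring neighbour of C6 on one side is N9, a ring nitrogen that carries no hydrogen. The other ring nitrogen already has its own hydrogen and takes no part. In the product `[NH-:3][c:6]1c[nH][cH+][nH:9]1` the former H3 sits on N9, and N3 is drawn with a negative charge while a ring carbon is drawn with a positive one. Two bonds to hydrogen change as drawn: N3-H3 breaks and N9-H3 forms. The atoms N3, C6, N9 and H3 close a ring of four atoms at the transition state.

What would one expect from this picture alone? The forecaster reasoned that the hydrogen has to bridge two nitrogens held apart by the single carbon between them. It reasoned that such a four-centre shift should be costly, and it guessed a barrier on that ground. The forecaster judged the product to lie above the reactant, so it expected a late transition state. From that lateness the forecaster inferred that N3-H3 would stretch before N9-H3 picked up strength. The forecaster pictured a single motion of one hydrogen, and it expected one transition state with no intermediate.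

Now the path itself, from the amino end to the product end. Two conventions are needed beforehand. For the energies, the level is B3LYP-D3(BJ)/def2-SVP in the gas phase and the energies are given in electronic energy, unless something else is named; a barrier is counted from the minimum at the reactant end of the path. For the bonding, charges are IAO charges and bond orders are Wiberg bond orders in the IAO basis.

The place to look near the start is the position of H3 between its two nitrogens. The calculation finds that 7% into the stretch of the path in which the bonds change, the electronic energy at B3LYP-D3(BJ)/def2-SVP in the gas phase stands at 20.9 kcal/mol above the minimum at the reactant end of the path; N9-H3 is 1.82 Å long (bond order 0.06), N3-H3 is 1.03 Å long (0.84).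

Next, look at the top of the profile and ask again how H3 is shared. There, by the calculation, 57% into that stretch the energy stands at 60.8 kcal/mol; N9-H3 is 1.25 Å long (bond order 0.52), N3-H3 is 1.48 Å long (0.35). This is where the saddle point sits: the transition state lies at 57% of the stretch of the path in which the bonds change.

How high is the climb? The calculation gives a 60.8 kcal/mol barrier in electronic energy above the minimum at the reactant end of the path at B3LYP-D3(BJ)/def2-SVP in the gas phase. A second energy evaluation on the same geometry gives a 63.8 kcal/mol barrier in electronic energy above the minimum at the reactant end of the path at ωB97M-V/def2-TZVP//B3LYP-D3(BJ)/def2-SVP in the gas phase. On the height, the blind forecast of 42.0 kcal/mol for the barrier in electronic energy above the minimum at the reactant end of the path at B3LYP-D3(BJ)/def2-SVP in the gas phase came out 18.8 kcal/mol too low.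

Where along the bond changes does the saddle point fall? On this question, the blind forecast that the transition state would be late does not hold: judged by how far the bond changes have come, the transition state is central.

Which of the two bonds to H3 moves when? The calculation says that N3-H3 reaches half of its change at 49% of the stretch of the path in which the bonds change, and that N9-H3 reaches half of its change at 52% of that stretch. At the top itself, at the transition state, N3-H3 and N9-H3 are about equally far along. On the sequence, the blind forecast that N3-H3 would change before N9-H3 along the path stays open: the calculation does not settle it.

That leaves the form of the profile as a whole, where the forecast that the path would run in one stage holds: the path runs in one stage.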